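On the left of `Cl[C:3]([CH:5]=[C:2]=[O:6])=[O:7].CCC[CH:4]=[O:10]>>CCC[C@@H:4]1[O:7][C:3](Cl)=[CH:5][C:2](=[O:6])[O:10]1`, C3 bears a chlorine atom and a doubly bonded O7, and its neighbour C5 bears one hydrogen and is doubly bonded to C2, the ketene carbon, which is in turn doubly bonded to O6. The step drawn here, read from left to right, is a [4+2] cycloaddition of an alpha-oxoketene with a carbonyl compound to a 1,3-dioxin-4-one. The partner of `[O:6]=[C:2]=[CH:5][C:3](=[O:7])Cl` is the aldehyde `CCC[CH:4]=[O:10]`, in which C4 bears a hydrogen and a propyl chain and is doubly bonded to O10. The product `CCC[C@H:4]1[O:10][C:2](=[O:6])[CH:5]=[C:3](Cl)[O:7]1` is one molecule with a six-membered ring, running C4, O7, C3, C5, C2, O10. Two bonds form: O7-C4 joins the acid chloride oxygen to the aldehyde carbon, and C2-O10 joins the ketene carbon to the aldehyde oxygen. No pair of atoms bonded on the left is parted on the right. C4-O10 drops to a single bond, as do O7-C3 and C5-C2, while C3-C5 rises to a double bond. In the product, C4 stands between the ring oxygens O7 and O10 and is drawn with one defined configuration. C3 is a ring carbon bearing chlorine at the double bond to C5, and C2 is a ring carbonyl carbon with O6 outside the ring. Electronic energies in the gas phase are used throughout; by reaction energy is meant the difference between the separate, relaxed molecules of the two sides; the geometries come from B3LYP-D3(BJ)/def2-SVP and stay the same at both levels. This step's reaction energy is -23.9 kcal/mol at M06-2X/def2-TZVP and -21.9 kcal/mol at ωB97M-V/def2-TZVP: the reaction energy shifts by +2.0 kcal/mol. Over 473 counted steps of this class, the shift has its median at +1.9 kcal/mol; +1.2 kcal/mol to +2.5 kcal/mol holds eight of ten; among those counted, this step lies inside that span. On a further step of the class, add 1.9 kcal/mol to its reaction energy at M06-2X/def2-TZVP to estimate the one at ωB97M-V/def2-TZVP, allowing 0.7 kcal/mol (how far the span above reaches from its median); the margin is on the shift between the two levels alone, not on how accurate either level is. This step by the rule: -23.9 kcal/mol plus 1.9 kcal/mol comes to -22.0 kcal/mol, where ωB97M-V/def2-TZVP gives -21.9 kcal/mol, a gap of 0.1 kcal/mol, inside the margin.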